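`C[Si](C)(C)[N:6]=[N+:4]=[N-:3].COC(=O)[CH:9]=[CH2:2]>>COC(=O)[C@@H:9]1[N:6]([Si](C)(C)C)[N:4]=[N:3][CH2:2]1`

`C[Si](C)(C)[N:6]=[N+:4]=[N-:3].COC[CH:9]=[CH2:2]>>COC[C@H:9]1[N:6]([Si](C)(C)C)[N:4]=[N:3][CH2:2]1`

Taken from left to right as drawn, the one reaction is a 1,3-dipolar cycloaddition of an azide to an alkene and so is the other.

One group differs between the two reactions: the methoxycarbonyl member has a methoxycarbonyl group on C9, and the methoxymethyl member has a methoxymethyl group there. The methoxycarbonyl member ties its group to C9 through the carbonyl carbon, the methoxymethyl member through a methylene carbon. Everything else in the drawings is the same, apart from the handedness at C9 in the products, which is arbitrary, as each reaction gives both enantiomers. On the left-hand side of each reaction stand two molecules: the azide, with its chain N6, N4, N3 and a trimethylsilyl group on N6, and an alkene, with C9 double-bonded to the methylene end C2. On the right-hand side stands one molecule, a five-membered ring of C9, N6, N4, N3 and C2. Two new bonds appear on that side: N6-C9 forms and N3-C2 forms. C9-C2 drops to a single bond, and N6-N4 drops to a single bond. Neither of these pairs comes apart, so the drawings show no bond gone outright. On the left-hand side the changed group sits on C9, an alkene carbon. On the right-hand side it sits on C9 again, now a ring carbon bonded to N6 and C2. In both members, then, the group stands directly on an atom whose bonds change.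

One definition serves both members: right-hand side less left-hand side, taken between the separate, relaxed molecules of the two sides; structures are not part of the comparison: reactants and products are those optimised at B3LYP-D3(BJ)/def2-SVP for both levels; reaction energies are ranked with their signs, the more negative being the lower, and not ranked at 1.0 kcal/mol or less apart; neither the kind of energy nor the medium changes: each number is an electronic reaction energy in the gas phase.

Taken at M06-2X/def2-TZVP, the reaction energy is -20.1 kcal/mol in the methoxycarbonyl member's case and -24.1 kcal/mol in the methoxymethyl member's; the two differ by 4.0 kcal/mol, with the methoxymethyl member the lower.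

At ωB97M-V/def2-TZVP, -23.4 kcal/mol is computed as the reaction energy of the methoxycarbonyl member, -27.4 kcal/mol as that of the methoxymethyl member, so that the methoxymethyl member lies 4.0 kcal/mol lower.

The difference, the methoxymethyl member's reaction energy less the methoxycarbonyl member's, is itself a reaction energy: that of a formal exchange, the methoxymethyl member's reaction run forwards and the methoxycarbonyl member's run backwards.

The step from M06-2X/def2-TZVP to ωB97M-V/def2-TZVP changes the reaction energy of the methoxycarbonyl member by -3.3 kcal/mol and that of the methoxymethyl member by -3.3 kcal/mol; the difference is -4.0 kcal/mol both times: unchanged to the tenth.

The count for this class covers 490 pairs built from 505 reactions: the median shift of a reaction energy is 3.4 kcal/mol in size, the median change of a difference 0.2 kcal/mol; eight in ten differences change by 0.4 kcal/mol or less; 333 pairs can be ranked at M06-2X/def2-TZVP, and at ωB97M-V/def2-TZVP the ranking is unchanged in 317, reversed in none and lost, as too close, in 16; this pair is part of that count.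

Looking ahead to the next pair of this class, estimate the difference at ωB97M-V/def2-TZVP by the one at M06-2X/def2-TZVP; eight times out of ten the two lie within 0.4 kcal/mol; of the 333 ranked pairs the ranking survives in 317; for a single reaction energy the median shift is 3.4 kcal/mol, two times the difference's 0.2 kcal/mol or more; the 0.4 kcal/mol reflects how the differences scatter, not how accurate either level is.

In this pair the difference is the same to the tenth at both settings, within the rule's 0.4 kcal/mol; the methoxymethyl member stays the lower member, at M06-2X/def2-TZVP and at ωB97M-V/def2-TZVP.

How often such an estimate holds was counted on some computed cases of the class; for further cases it may hold less often.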